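What the forecaster could see was the reaction as drawn, `C/[N:2]=[CH:3]/[CH:8]=[C:1](/C(F)F)[O:5][C:7](C)=O>>C[N:2](/[CH:3]=[CH:8]\[C:1](C(F)F)=[O:5])[C:7](C)=O`, with the bonds that change, the level and the medium; what it could not see was any number of the calculation. As drawn, from left to right, this step is a 1,5-shift of an acyl group from oxygen to nitrogen.

On the left, N2 carries a methyl group and is double-bonded to C3, C3 is joined to C8, C8 is double-bonded to C1, and C1 carries the difluoromethyl group and O5. O5 in turn carries the acetyl group through C7. On the right, C7 is bonded to N2, and O5 is a ketone oxygen on C1. N2-C7 forms and O5-C7 breaks. In the drawing, C3-C8 rises to a double bond and C1-O5 rises to a double bond, while N2-C3 and C8-C1 each drop to a single bond.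

The forecaster reasoned that the lone pair of the imine nitrogen N2 would attack the acetyl carbon C7 while O5 let go of C7 and collapsed into a ketone. The forecaster thought the difluoromethyl group on C1 would stabilize the charge building on O5 and make O5 a good internal leaving group. The forecaster judged N2 a moderate nucleophile. It concluded that this nucleophile and this well-stabilized leaving oxygen would set the height of the barrier. The forecaster reasoned that the need for a nearly tetrahedral geometry at C7 would keep the two partial bonds at comparable lengths. The forecaster expected N2-C7 and O5-C7 to be stretched to about the same distance, with the breaking bond slightly the shorter. It concluded that the transition state would be central.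

The calculation locates a saddle point with a single imaginary frequency of 325i cm-1. In the amide on the right-hand side, the optimised structure has N2-C7 at 1.42 Å at the product end of the path. The saddle point has N2-C7 at 1.85 Å at the transition state. The forecast of 1.85 Å for N2-C7 came out exactly right, which counts as a hit. On the oxygen side of the acetyl group, the computed path begins with O5-C7 at 1.39 Å at the reactant end of the path and reaches O5-C7 at 1.58 Å at the transition state. As for the bond to oxygen, the forecast of 1.78 Å for O5-C7 came out 0.20 Å too long.

Charges are IAO charges and bond orders are Wiberg bond orders in the IAO basis, at B3LYP-D3(BJ)/def2-SVP. The two bonds that form and break have an N2-C7 bond order of 0.46 at the transition state and an O5-C7 bond order of 0.65. Along the chain, the same structure shows a C3-C8 bond order of 1.22 and a C1-O5 bond order of 1.24. It also shows an N2-C3 bond order of 1.67 and a C8-C1 bond order of 1.54. The charges on the attacking atom run from -0.26 e on N2 at the reactant end of the path to -0.17 e on N2 at the transition state. Those on the acetyl carbon run from 0.54 e on C7 at the reactant end of the path to 0.51 e on C7 at the transition state.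

How far along the path does this structure stand? N2-C7 has made 42% of its change in bond order, and O5-C7 has made 33% of its change in bond order. The two forming and breaking bonds have made 38% of their change in bond order on average, with a synchronicity of 0.88 at the transition state. Of the stretching of the two forming and breaking bonds in the imaginary mode, N2-C7 makes up 77%. The blind forecast that the transition state would be central does not hold: this is an early transition state.

The energy of the step remains. Unless something else is named, an energy here is an electronic energy at ωB97M-V/def2-TZVP on geometries from B3LYP-D3(BJ)/def2-SVP in the gas phase, and a barrier is counted from the minimum at the reactant end of the path. For the overall change, the calculation gives a -4.9 kcal/mol reaction energy in electronic energy between the minima at the two ends of the path at ωB97M-V/def2-TZVP//B3LYP-D3(BJ)/def2-SVP in the gas phase. On the geometries optimised at B3LYP-D3(BJ)/def2-SVP, the saddle point's and those of the minima on both sides, the barrier in electronic energy above the minimum at the reactant end of the path in the gas phase comes to 8.2 kcal/mol at B3LYP-D3(BJ)/def2-SVP, 10.1 kcal/mol at B3LYP/6-31G(d), 9.6 kcal/mol at ωB97X-D/6-311+G(d,p), 9.4 kcal/mol at ωB97X-D/def2-SVP and 10.7 kcal/mol at ωB97M-V/def2-TZVP. The blind forecast of 26.0 kcal/mol for the barrier in electronic energy above the minimum at the reactant end of the path at ωB97M-V/def2-TZVP//B3LYP-D3(BJ)/def2-SVP in the gas phase came out 15.3 kcal/mol too high.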